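Two bonds have to form and one has to break in `c1csc([C:4]#[CH:9])c1.Cl[B:8](Cl)[Cl:7]>>Cl[B:8](Cl)/[C:4](c1cccs1)=[CH:9]\[Cl:7]`: C4-B8 and C9-Cl7 form, and B8-Cl7 breaks. Boron hands one of its three chlorine atoms to C9 and itself takes a place on C4, the carbon that bears the thiophene ring. C4-C9 is drawn as a triple bond in the alkyne and as a double bond in the product, and the other two chlorine atoms stay on boron. As drawn, from left to right, this step is a haloboration of an alkyne, boron and the halogen adding to one side over four centres. The path of this step runs over a saddle point. How high does that saddle point stand? Does the number stay put when the kind of energy changes, and when the zero of the count changes? For a start, unless something else is named, an energy here is an electronic energy at ωB97M-V/def2-TZVP on geometries from B3LYP-D3(BJ)/def2-SVP in the gas phase, and a barrier is counted from the separated molecules. On this convention the step carries a barrier in electronic energy above the separated molecules at ωB97M-V/def2-TZVP//B3LYP-D3(BJ)/def2-SVP in the gas phase that comes to 19.0 kcal/mol. Bare electronic energy is the first member of a series of kinds of energy. Zero-point energy is the vibrational energy that every molecule retains in its lowest vibrational state. With this term included, the step has a barrier in electronic energy with zero-point energy above the separated molecules at ωB97M-V/def2-TZVP//B3LYP-D3(BJ)/def2-SVP in the gas phase that comes to 19.3 kcal/mol. Going from electronic energy to electronic energy with zero-point energy at B3LYP-D3(BJ)/def2-SVP in the gas phase moves the barrier, counted from the separated molecules, by 0.3 kcal/mol, which counts as about the same. Enthalpy comes next, and here the step has a barrier in enthalpy above the separated molecules at ωB97M-V/def2-TZVP//B3LYP-D3(BJ)/def2-SVP in the gas phase that comes to 19.0 kcal/mol. Going from electronic energy to enthalpy at B3LYP-D3(BJ)/def2-SVP in the gas phase moves the barrier, counted from the separated molecules, by 0.0 kcal/mol, which counts as about the same. What happens at the free energy? The calculation brings a barrier in free energy (harmonic, 1 atm) above the separated molecules at ωB97M-V/def2-TZVP//B3LYP-D3(BJ)/def2-SVP in the gas phase that comes to 31.3 kcal/mol. Going from electronic energy to free energy (harmonic, 1 atm) at B3LYP-D3(BJ)/def2-SVP in the gas phase raises the barrier, counted from the separated molecules, by 12.3 kcal/mol. The low modes are the next choice, and their treatment after Grimme brings a barrier in free energy (low modes after Grimme, 1 atm) above the separated molecules at ωB97M-V/def2-TZVP//B3LYP-D3(BJ)/def2-SVP in the gas phase that comes to 32.0 kcal/mol. The standard state is the last choice in the series. For the harmonic treatment the step has a barrier in free energy (harmonic, 1 M) above the separated molecules at ωB97M-V/def2-TZVP//B3LYP-D3(BJ)/def2-SVP in the gas phase that comes to 29.4 kcal/mol. For the low modes after Grimme it has a barrier in free energy (low modes after Grimme, 1 M) above the separated molecules at ωB97M-V/def2-TZVP//B3LYP-D3(BJ)/def2-SVP in the gas phase that comes to 30.1 kcal/mol. From where is the barrier counted? Every barrier so far starts from the separated molecules. The two partners can also sit together in a complex, the minimum at the reactant end of the path, and that complex offers a zero of its own. From this zero the step has a barrier in electronic energy above the complex of the two partners at ωB97M-V/def2-TZVP//B3LYP-D3(BJ)/def2-SVP in the gas phase that comes to 23.5 kcal/mol. In free energy the same zero brings a barrier in free energy (harmonic, 1 atm) above the complex of the two partners at ωB97M-V/def2-TZVP//B3LYP-D3(BJ)/def2-SVP in the gas phase that comes to 26.6 kcal/mol. How far apart do the two zeros lie? Counted from the complex of the two partners the barrier in electronic energy at B3LYP-D3(BJ)/def2-SVP in the gas phase is 6.6 kcal/mol higher than counted from the separated molecules. Keep basis-set superposition in mind: with a double-zeta basis, partners that sit close use each other's basis functions, so the complex and the saddle point both come out a few kcal/mol too low relative to the separated molecules. Where does the step lead? The step has a reaction energy in electronic energy between the minima at the two ends of the path at ωB97M-V/def2-TZVP//B3LYP-D3(BJ)/def2-SVP in the gas phase that comes to -11.1 kcal/mol. The path shows a reaction energy in electronic energy between the minima at the two ends of the path at B3LYP-D3(BJ)/def2-SVP in the gas phase that comes to -12.2 kcal/mol.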